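Question: what happens to the bonds in `C[O:6][C@@:8]1(C[N+](=O)[O-])[N:4]=[N:9]1>>C[O:6][C:8]C[N+](=O)[O-].[N:4]#[N:9]`, and how high is the barrier?

The reactant `C[O:6][C:8]1(C[N+](=O)[O-])[N:4]=[N:9]1` holds a three-membered ring of one carbon and two nitrogens, and the two nitrogens are joined by a double bond. The ring carbon is C8. It also bears a methoxy group through O6 and a methylene that carries the nitro group. The step drawn here, read from left to right, is a loss of dinitrogen from a diazirine to a carbene. C8-N4 and C8-N9 break, and N4 and N9 leave as `N#N`. C8 stays in `C[O:6][C:8]C[N+](=O)[O-]`, still bonded to O6 and to the methylene. Both breaking bonds start from C8, and neither nitrogen carries a substituent.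

Three questions remain open. Do the two ring bonds stretch alike on the way to the transition state? Where does that point lie between reactant and product? How high is the climb?

The starting ring has C8-N4 measuring 1.46 Å at the reactant end of the path and C8-N9 measuring 1.47 Å. The saddle point of the calculation carries a single imaginary frequency of 498i cm-1. There, C8-N4 at the transition state, 2.02 Å, is longer than C8-N9, 1.73 Å. How is the motion of this mode shared between the two bonds? C8-N4 makes up 59% of the stretching of the two breaking bonds in the imaginary mode, and C8-N9 makes up 41% of the stretching of the two breaking bonds in the imaginary mode.

To follow the bonding along the path, note that the charges are IAO charges and the bond orders are of Wiberg's kind, in the IAO basis, at B3LYP-D3(BJ)/def2-SVP. What has each ring bond done by this point? C8-N4 has made 50% of its change in bond order at the transition state, and C8-N9 has made 30% of its change in bond order. Beside them stand a bond order of 2.37 for N4-N9 and a bond order of 1.29 for O6-C8. As for the position of this point on the path, on average the two breaking bonds stand at 40% of their change in bond order, and this is a central transition state. The path runs in one stage.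

What becomes of the charge on C8, the atom that stays behind in the carbene? The calculation places 0.33 e on C8 at the reactant end of the path and 0.15 e on C8 at the transition state.

That leaves the energy. Here energies are given in free energy (low modes after Grimme, 1 M) at ωB97M-V/def2-TZVP//B3LYP-D3(BJ)/def2-SVP in the gas phase, unless something else is named, and a barrier is counted from the minimum at the reactant end of the path. The climb comes out as a barrier of 27.0 kcal/mol in free energy (low modes after Grimme, 1 M) above the minimum at the reactant end of the path at ωB97M-V/def2-TZVP//B3LYP-D3(BJ)/def2-SVP in the gas phase. Where does the step end? Its two products stand at a reaction energy of -7.7 kcal/mol in free energy (low modes after Grimme, 1 M) between the minima at the two ends of the path at ωB97M-V/def2-TZVP//B3LYP-D3(BJ)/def2-SVP in the gas phase.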